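`CO[C:4](=[CH2:6])/[CH:1]=[C:9](/OC)[CH3:2]`

Look first at what is drawn, class, and start with the two carbons at the ends of the chain. C2 is a methyl carbon on C9, and C6 is a methylene end on C4. Each of C4 and C9 carries a methoxy group, and C1 sits between them with one hydrogen of its own. Here is the step: `CO[C:4](=[CH2:6])/[CH:1]=[C:9](/OC)[CH3:2]>>CO/[C:4]([CH3:6])=[CH:1]/[C:9](OC)=[CH2:2]`. The step drawn here, read from left to right, is a [1,5]-sigmatropic hydrogen shift. The molecules on the two sides of this step are the same, though atoms have changed places: the step is degenerate.

What must change? The H2-C2 bond breaks and the H2-C6 bond forms. C2-C9 and C1-C4 each rise to a double bond, while C9-C1 and C4-C6 each drop to a single bond.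

How high should the barrier be? The forecaster reasoned that the oxygen lone pairs could donate into the cyclic array of the transition state. It expected this to soften the barrier a little against the parent pentadiene. The forecaster thought that the same groups should also stabilise the reactant, so the net lowering should be small. For the two ends, the forecaster argued from symmetry that both sides would share one connectivity with their halves exchanged. It concluded that the step should be essentially thermoneutral.

Before any numbers, you need a convention: unless the sentence names something else, read every energy as electronic energy at ωB97M-V/def2-TZVP on geometries from B3LYP-D3(BJ)/def2-SVP in the gas phase and every barrier as measured from the reactant at its lowest located minimum. So how high is the saddle point? The calculation finds a barrier of 39.5 kcal/mol in electronic energy above the reactant at its lowest located minimum at ωB97M-V/def2-TZVP//B3LYP-D3(BJ)/def2-SVP in the gas phase. The blind forecast of 34.0 kcal/mol for the barrier in electronic energy above the reactant at its lowest located minimum at ωB97M-V/def2-TZVP//B3LYP-D3(BJ)/def2-SVP in the gas phase proved 5.5 kcal/mol too low.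

Now keep the saddle point and change the kind of energy. Zero-point energy is the vibrational energy that a molecule retains even in its lowest state. With that term in place you have a barrier of 36.7 kcal/mol in electronic energy with zero-point energy above the reactant at its lowest located minimum at ωB97M-V/def2-TZVP//B3LYP-D3(BJ)/def2-SVP in the gas phase. Enthalpy comes next, with a barrier of 35.9 kcal/mol in enthalpy above the reactant at its lowest located minimum at ωB97M-V/def2-TZVP//B3LYP-D3(BJ)/def2-SVP in the gas phase. Free energy brings a barrier of 38.0 kcal/mol in free energy (harmonic, 1 atm) above the reactant at its lowest located minimum at ωB97M-V/def2-TZVP//B3LYP-D3(BJ)/def2-SVP in the gas phase. Treat the low modes differently and you read a barrier of 37.5 kcal/mol in free energy (low modes after Grimme, 1 atm) above the reactant at its lowest located minimum at ωB97M-V/def2-TZVP//B3LYP-D3(BJ)/def2-SVP in the gas phase. What about the standard state? The harmonic treatment then offers a barrier of 38.0 kcal/mol in free energy (harmonic, 1 M) above the reactant at its lowest located minimum at ωB97M-V/def2-TZVP//B3LYP-D3(BJ)/def2-SVP in the gas phase. The other treatment offers a barrier of 37.5 kcal/mol in free energy (low modes after Grimme, 1 M) above the reactant at its lowest located minimum at ωB97M-V/def2-TZVP//B3LYP-D3(BJ)/def2-SVP in the gas phase.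

Next, hold the geometries fixed and change the level. One set of structures, the saddle point and the minima on both sides as optimised at B3LYP-D3(BJ)/def2-SVP, gives a barrier in electronic energy above the reactant at its lowest located minimum in the gas phase of 36.1 kcal/mol at B3LYP-D3(BJ)/def2-SVP, 40.0 kcal/mol at M06-2X/6-311+G(d,p), 40.0 kcal/mol at M06-2X/def2-TZVP, 38.7 kcal/mol at ωB97X-D/def2-TZVP and 39.5 kcal/mol at ωB97M-V/def2-TZVP. How far does each move the barrier from the geometry's own level? Set against B3LYP-D3(BJ)/def2-SVP, M06-2X/6-311+G(d,p)//B3LYP-D3(BJ)/def2-SVP raises the barrier, counted from the reactant at its lowest located minimum, by 3.9 kcal/mol; both barriers are in electronic energy in the gas phase. With the other basis set, set against B3LYP-D3(BJ)/def2-SVP, M06-2X/def2-TZVP//B3LYP-D3(BJ)/def2-SVP raises the barrier, counted from the reactant at its lowest located minimum, by 3.9 kcal/mol; both barriers are in electronic energy in the gas phase. Finally, set against B3LYP-D3(BJ)/def2-SVP, ωB97X-D/def2-TZVP//B3LYP-D3(BJ)/def2-SVP raises the barrier, counted from the reactant at its lowest located minimum, by 2.6 kcal/mol; both barriers are in electronic energy in the gas phase.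

Now put a continuum around the molecule. The barrier, counted from the reactant at its lowest located minimum, moves by 0.9 kcal/mol on the way from the gas phase into a conductor-like polarizable continuum model of acetonitrile, at B3LYP-D3(BJ)/def2-SVP, in electronic energy: the two values count as about the same. Switch the model and the barrier, counted from the reactant at its lowest located minimum, moves by 0.8 kcal/mol on the way from the gas phase into the SMD (solvation model based on density) continuum model of acetonitrile, at B3LYP-D3(BJ)/def2-SVP, in electronic energy: the two values count as about the same. Change the solvent and the barrier, counted from the reactant at its lowest located minimum, moves by 0.4 kcal/mol on the way from the gas phase into a conductor-like polarizable continuum model of toluene, at B3LYP-D3(BJ)/def2-SVP, in electronic energy: the two values count as about the same. With the other model again, the barrier, counted from the reactant at its lowest located minimum, moves by 0.4 kcal/mol on the way from the gas phase into the SMD (solvation model based on density) continuum model of toluene, at B3LYP-D3(BJ)/def2-SVP, in electronic energy: the two values count as about the same.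

Where does the step lead? The path shows a reaction energy of 0.0 kcal/mol in electronic energy between the minima at the two ends of the path at ωB97M-V/def2-TZVP//B3LYP-D3(BJ)/def2-SVP in the gas phase. The geometry's own level shows a reaction energy of 0.0 kcal/mol in electronic energy between the minima at the two ends of the path at B3LYP-D3(BJ)/def2-SVP in the gas phase. The two species show a reaction energy of 0.0 kcal/mol in electronic energy between the reactant and the product, each at its lowest located minimum at ωB97M-V/def2-TZVP//B3LYP-D3(BJ)/def2-SVP in the gas phase. The blind forecast of 0.0 kcal/mol for the reaction energy in electronic energy between the reactant and the product, each at its lowest located minimum at ωB97M-V/def2-TZVP//B3LYP-D3(BJ)/def2-SVP in the gas phase proved exactly right, which counts as a hit.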